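`COC(=O)[C:4](S(C)(=O)=O)=[N+:2]=[N-:3].FC(F)[C:7]#[CH:9]`

An ester group and a methylsulfonyl group share the diazo carbon C4 in `COC(=O)[C:4](S(C)(=O)=O)=[N+:2]=[N-:3]`, and a difluoromethyl group stands on the inner alkyne carbon C7 of `FC(F)[C:7]#[CH:9]`, whose terminal carbon C9 bears one hydrogen; the right-hand side of the step is `COC(=O)[C@:4]1(S(C)(=O)=O)[N:2]=[N:3][C:7](C(F)F)=[CH:9]1`. The step drawn here, read from left to right, is a 1,3-dipolar cycloaddition of a diazo compound to an alkyne. In the diazo compound, C4 has three neighbours: the ester carbonyl carbon, the sulfur of the sulfonyl group and N2, which is joined in turn to the terminal nitrogen N3. The formal charges are drawn as plus on N2 and minus on N3. The second molecule is a terminal alkyne, with a triple bond between C7 and C9. The product is a single molecule that holds every atom of both partners, and its ring has five atoms: C4, N2, N3, C7 and C9. Two bonds are new on this side. C4-C9 forms between the diazo carbon and the hydrogen-bearing alkyne end, and N3-C7 forms between the terminal nitrogen and the carbon with the difluoromethyl group. No connection between atoms is gone. C9-C7 drops to a double bond. The carbon-nitrogen double bond at C4 is drawn single on the product side, and neither nitrogen carries a formal charge there. C4 has four neighbours in the product, with the ester and sulfonyl groups on the same ring carbon, and the drawing gives it a defined configuration.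

A reaction energy is the difference between the separate, relaxed molecules of the two sides; the geometries come from B3LYP-D3(BJ)/def2-SVP and stay the same at both levels; the energies are electronic, in the gas phase. From B3LYP-D3(BJ)/def2-SVP to B3LYP-D3(BJ)/def2-TZVP this step's reaction energy goes from -53.4 kcal/mol to -43.4 kcal/mol: the reaction energy shifts by +10.0 kcal/mol. Over 479 counted steps of this class, the median shift is +5.4 kcal/mol, with eight of ten between +4.5 kcal/mol and +7.5 kcal/mol; this step, one of those counted, lies over that span. On a further step of the class, the reaction energy at B3LYP-D3(BJ)/def2-TZVP is estimated as the one at B3LYP-D3(BJ)/def2-SVP plus 5.4 kcal/mol, usually to within 2.1 kcal/mol (how far the span above reaches from its median); the margin is on the shift between the two levels alone, not on how accurate either level is. This step by the rule: -53.4 kcal/mol plus 5.4 kcal/mol comes to -48.0 kcal/mol; at B3LYP-D3(BJ)/def2-TZVP the calculation gives -43.4 kcal/mol, a gap of 4.6 kcal/mol, outside the margin.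

How often such an estimate holds was counted on some computed cases of the class; for further cases it may hold less often.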